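How much does the barrier of this azide and alkene step depend on the level of theory I pick?

Take the ring of atoms in which the bonds change: at the saddle point of `C=C[N:4]=[N+:2]=[N-:8].CC(C)/[CH:5]=[CH:9]/C>>C=C[N:4]1[N:2]=[N:8][C@@H:5](C(C)C)[C@@H:9]1C`, N4, N2, N8, C5 and C9 form a ring of five atoms. Read the structures around that ring. N4 carries the vinyl group, C5 carries the isopropyl group and C9 carries the methyl group. Two bonds form: N4-C9 and N8-C5. N4-N2 drops to a single bond, and C9-C5 drops to a single bond. The step drawn here, read from left to right, is a 1,3-dipolar cycloaddition of an azide to an alkene.

The saddle point and the minima on both sides were optimised at B3LYP-D3(BJ)/def2-SVP, and each of the five other levels is a single point on those geometries. That leaves three open questions. What barrier does each level give? What reaction energy does each level give? And how far does each barrier lie from the one at the geometry's own level?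

Let us begin with the convention: what follows is electronic energy at B3LYP-D3(BJ)/def2-SVP in the gas phase, with each barrier counted from the separated molecules, wherever nothing else is named. The geometry's own level has a barrier of 14.2 kcal/mol at B3LYP-D3(BJ)/def2-SVP in the gas phase, in electronic energy, above the separated molecules. The single point that swaps the basis set brings a barrier of 13.1 kcal/mol at B3LYP-D3(BJ)/6-31G(d)//B3LYP-D3(BJ)/def2-SVP in the gas phase, in electronic energy, above the separated molecules. Turning to a different functional, the calculation has a barrier of 14.5 kcal/mol at PBE0-D3(BJ)/def2-SVP//B3LYP-D3(BJ)/def2-SVP in the gas phase, in electronic energy, above the separated molecules. Next in the list comes a barrier of 18.5 kcal/mol at M06-2X/6-31G(d)//B3LYP-D3(BJ)/def2-SVP in the gas phase, in electronic energy, above the separated molecules. One further functional appears with two basis sets. With the first of them it yields a barrier of 18.9 kcal/mol at ωB97X-D/def2-SVP//B3LYP-D3(BJ)/def2-SVP in the gas phase, in electronic energy, above the separated molecules. With the second it yields a barrier of 20.0 kcal/mol at ωB97X-D/6-311+G(d,p)//B3LYP-D3(BJ)/def2-SVP in the gas phase, in electronic energy, above the separated molecules.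

Now the reaction energies, taken in the same order. The geometry's own level has a -32.4 kcal/mol reaction energy at B3LYP-D3(BJ)/def2-SVP in the gas phase, in electronic energy, between the separate, relaxed molecules of the two sides. Its partner single point brings a -33.8 kcal/mol reaction energy at B3LYP-D3(BJ)/6-31G(d)//B3LYP-D3(BJ)/def2-SVP in the gas phase, in electronic energy, between the separate, relaxed molecules of the two sides. The calculation then has a -40.0 kcal/mol reaction energy at PBE0-D3(BJ)/def2-SVP//B3LYP-D3(BJ)/def2-SVP in the gas phase, in electronic energy, between the separate, relaxed molecules of the two sides. Next comes a -39.5 kcal/mol reaction energy at M06-2X/6-31G(d)//B3LYP-D3(BJ)/def2-SVP in the gas phase, in electronic energy, between the separate, relaxed molecules of the two sides. The pair at the end of the list opens with a -39.3 kcal/mol reaction energy at ωB97X-D/def2-SVP//B3LYP-D3(BJ)/def2-SVP in the gas phase, in electronic energy, between the separate, relaxed molecules of the two sides. It closes with a -36.1 kcal/mol reaction energy at ωB97X-D/6-311+G(d,p)//B3LYP-D3(BJ)/def2-SVP in the gas phase, in electronic energy, between the separate, relaxed molecules of the two sides.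

That leaves the third question, which we answer one single point at a time. For the first of the five, in electronic energy in the gas phase, the change from B3LYP-D3(BJ)/def2-SVP to B3LYP-D3(BJ)/6-31G(d)//B3LYP-D3(BJ)/def2-SVP lowers the barrier, counted from the separated molecules, by 1.1 kcal/mol. For the second, in electronic energy in the gas phase, the change from B3LYP-D3(BJ)/def2-SVP to PBE0-D3(BJ)/def2-SVP//B3LYP-D3(BJ)/def2-SVP moves the barrier, counted from the separated molecules, by 0.3 kcal/mol: the two values count as about the same. For the third, in electronic energy in the gas phase, the change from B3LYP-D3(BJ)/def2-SVP to M06-2X/6-31G(d)//B3LYP-D3(BJ)/def2-SVP raises the barrier, counted from the separated molecules, by 4.3 kcal/mol. For the fourth, in electronic energy in the gas phase, the change from B3LYP-D3(BJ)/def2-SVP to ωB97X-D/def2-SVP//B3LYP-D3(BJ)/def2-SVP raises the barrier, counted from the separated molecules, by 4.7 kcal/mol. For the fifth, in electronic energy in the gas phase, the change from B3LYP-D3(BJ)/def2-SVP to ωB97X-D/6-311+G(d,p)//B3LYP-D3(BJ)/def2-SVP raises the barrier, counted from the separated molecules, by 5.8 kcal/mol.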